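Bonds to make and break in `C[c:4]1[n:11][n:6][cH:1][n:7][n:8]1.C[C:10]([N+](=O)[O-])=[CH2:5]>>C[C@@:4]12[N:11]=[N:6][C@@H:1]([N:7]=[N:8]1)[C@:10](C)([N+](=O)[O-])[CH2:5]2`: C4-C5 and C1-C10 are the new ones, and no bond breaks outright. C5-C10 drops to a single bond. C4-N8, C4-N11, N7-C1 and N6-C1 each drop to a single bond, while N8-N7 and N11-N6 rise to double bonds.

As drawn, from left to right, this step is a Diels-Alder reaction of an azine with an alkene.

Reading the atoms off for later: in `C[c:4]1[n:11][n:6][cH:1][n:7][n:8]1` the two ring carbons are C4, which carries the methyl group, and C1, which carries the hydrogen, with two nitrogens between them on each side. In `[CH2:5]=[C:10](C)[N+](=O)[O-]`, C10 carries a methyl group and the nitro group, and C5 is the methylene end. So in `C[C@@:10]1([N+](=O)[O-])[CH2:5][C@:4]2(C)[N:11]=[N:6][C@H:1]1[N:7]=[N:8]2` the carbons C4 and C1 are bridged by C5 and C10, with C5 on C4 and C10 on C1.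

The saddle point and the minima on both sides were optimised at B3LYP-D3(BJ)/def2-SVP, and every other level here is a single point on those geometries. Questions to keep open: how high is the barrier at the geometry's own level, what does each other level give, and how many kcal/mol separate each of them from the first? Barriers are counted from the separated molecules; unless something else is named they are given in electronic energy, in the gas phase, at B3LYP-D3(BJ)/def2-SVP.

The saddle point has a 12.6 kcal/mol barrier in electronic energy above the separated molecules at B3LYP-D3(BJ)/def2-SVP in the gas phase. Single points on those geometries start with a 23.4 kcal/mol barrier in electronic energy above the separated molecules at B3LYP/def2-SVP//B3LYP-D3(BJ)/def2-SVP in the gas phase. Next comes a 12.4 kcal/mol barrier in electronic energy above the separated molecules at M06-2X/6-31G(d)//B3LYP-D3(BJ)/def2-SVP in the gas phase. Then there is an 8.9 kcal/mol barrier in electronic energy above the separated molecules at PBE0-D3(BJ)/def2-SVP//B3LYP-D3(BJ)/def2-SVP in the gas phase. Its partner with the other basis set gives a 12.6 kcal/mol barrier in electronic energy above the separated molecules at PBE0-D3(BJ)/def2-TZVP//B3LYP-D3(BJ)/def2-SVP in the gas phase. The remaining level brings a 15.6 kcal/mol barrier in electronic energy above the separated molecules at ωB97X-D/def2-SVP//B3LYP-D3(BJ)/def2-SVP in the gas phase.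

Now the two sides themselves: what separates the reactants from `C[C@@]1([N+](=O)[O-])C[C@]2(C)N=N[C@H]1N=N2`? The reference entry is a -19.7 kcal/mol reaction energy in electronic energy between the separate, relaxed molecules of the two sides at B3LYP-D3(BJ)/def2-SVP in the gas phase. Its companions begin with a -9.6 kcal/mol reaction energy in electronic energy between the separate, relaxed molecules of the two sides at B3LYP/def2-SVP//B3LYP-D3(BJ)/def2-SVP in the gas phase. Then comes a -25.2 kcal/mol reaction energy in electronic energy between the separate, relaxed molecules of the two sides at M06-2X/6-31G(d)//B3LYP-D3(BJ)/def2-SVP in the gas phase. After that stands a -28.9 kcal/mol reaction energy in electronic energy between the separate, relaxed molecules of the two sides at PBE0-D3(BJ)/def2-SVP//B3LYP-D3(BJ)/def2-SVP in the gas phase. The next entry is a -24.3 kcal/mol reaction energy in electronic energy between the separate, relaxed molecules of the two sides at PBE0-D3(BJ)/def2-TZVP//B3LYP-D3(BJ)/def2-SVP in the gas phase. The set closes on a -24.5 kcal/mol reaction energy in electronic energy between the separate, relaxed molecules of the two sides at ωB97X-D/def2-SVP//B3LYP-D3(BJ)/def2-SVP in the gas phase.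

With the barriers in hand, the shifts against the geometry's own level are what I want to keep, in the same order. At B3LYP-D3(BJ)/def2-SVP, in electronic energy, the D3(BJ) dispersion term lowers the barrier, counted from the separated molecules, by 10.8 kcal/mol. For the next level, going from B3LYP-D3(BJ)/def2-SVP to M06-2X/6-31G(d)//B3LYP-D3(BJ)/def2-SVP, in electronic energy in the gas phase, moves the barrier, counted from the separated molecules, by 0.2 kcal/mol, which counts as about the same. Then, going from B3LYP-D3(BJ)/def2-SVP to PBE0-D3(BJ)/def2-SVP//B3LYP-D3(BJ)/def2-SVP, in electronic energy in the gas phase, lowers the barrier, counted from the separated molecules, by 3.6 kcal/mol. With the other basis set, going from B3LYP-D3(BJ)/def2-SVP to PBE0-D3(BJ)/def2-TZVP//B3LYP-D3(BJ)/def2-SVP, in electronic energy in the gas phase, moves the barrier, counted from the separated molecules, by 0.1 kcal/mol, which counts as about the same. And to close the notes, going from B3LYP-D3(BJ)/def2-SVP to ωB97X-D/def2-SVP//B3LYP-D3(BJ)/def2-SVP, in electronic energy in the gas phase, raises the barrier, counted from the separated molecules, by 3.1 kcal/mol.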